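`C1CCN([C:6]([CH2:2][CH2:8][CH:4]=[CH2:7])=[CH2:5])C1`

Two bonds define this rearrangement: C7-C5 forms and C8-C2 breaks. In the reactant `C1CCN([C:6]([CH2:2][CH2:8][CH:4]=[CH2:7])=[CH2:5])C1` the carbon C6 carries the pyrrolidine nitrogen, a terminal methylene C5 through a double bond, and the chain that runs from C2 through C8 and C4 to the terminal methylene C7. The atoms C5, C6, C2, C8, C4 and C7 are thus linked in one unbroken row, with a double bond at each end of it. Around the two sigma changes the drawn double bonds shift. C6-C5 drops to a single bond and C2-C6 rises to a double bond. On the other flank C7-C4 drops to a single bond and C4-C8 rises to a double bond. The product `C1CCN([C:6](=[CH2:2])[CH2:5][CH2:7][CH:4]=[CH2:8])C1` has the same constitution as the reactant, `C=CCCC(=C)N1CCCC1`, with the labelled carbons exchanged in their roles. In the calculation the reacting atoms form a ring of six atoms at the transition state, in a boat shape.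

Three questions remain open once the structures are drawn. Where along the path does the transition state lie? How do C7-C5 and C8-C2 stand relative to one another there? How high is the barrier?

Two conventions are needed for what comes next. On the electronic descriptors, the charges are IAO charges and the bond orders are of Wiberg's kind, in the IAO basis. On the energies, unless something else is named, an energy here is an electronic energy at B3LYP-D3(BJ)/def2-SVP in the gas phase, and a barrier is counted from the minimum at the reactant end of the path.

The place to begin is the reactant end, where the quantities to look at are the distance between the two methylene termini C7 and C5 and the length of the sigma bond C8-C2. The computed path shows that at 5% of the stretch of the path in which the bonds change the electronic energy at B3LYP-D3(BJ)/def2-SVP in the gas phase is 15.5 kcal/mol above the minimum at the reactant end of the path, with C7-C5 at 2.59 Å (bond order 0.06), C8-C2 at 1.62 Å (0.93).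

The next thing to examine is the saddle point itself and the state of the two sigma bonds in it. Regarding its location, the transition state lies at 50% of the stretch of the path in which the bonds change. As to the two bonds, at the transition state, C8-C2 and C7-C5 are about equally far along. For the profile as a whole, the path has a single stage.

Beyond the saddle point the same two distances are the ones to read, now on the product side of the path. There, at 76% of the stretch of the path in which the bonds change the electronic energy at B3LYP-D3(BJ)/def2-SVP in the gas phase is 25.5 kcal/mol above the minimum at the reactant end of the path, with C7-C5 at 1.79 Å (bond order 0.83), C8-C2 at 2.37 Å (0.16).

The height of the saddle point remains. The geometry's own treatment yields a barrier of 36.2 kcal/mol in electronic energy above the minimum at the reactant end of the path at B3LYP-D3(BJ)/def2-SVP in the gas phase. A single-point evaluation on the same geometries returns a barrier of 41.9 kcal/mol in electronic energy above the minimum at the reactant end of the path at ωB97M-V/def2-TZVP//B3LYP-D3(BJ)/def2-SVP in the gas phase.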